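`C/[N:1]=[N+:4](\C)[N-:6]c1ccc(Br)cc1.Cl[C:9]#[CH:3]>>C[N:1]1[N:4](C)[N:6](c2ccc(Br)cc2)[CH:3]=[C:9]1Cl`

`C/[N:1]=[N+:4](\C)[N-:6]c1ccccc1.Cl[C:9]#[CH:3]>>C[N:1]1[N:4](C)[N:6](c2ccccc2)[CH:3]=[C:9]1Cl`

One class holds both reactions shown: taken from left to right as drawn, either one is a 1,3-dipolar cycloaddition of an azimine to an alkyne.

Same in the 4-bromophenyl member and the phenyl member: the alkyne on the left-hand side, chlorine on C9 and hydrogen on C3, and next to it the open chain N1, N4, N6, with a methyl group on N1 and another on N4. In that chain N1-N4 is drawn as a double bond, N4 carries the formal plus charge and N6 the formal minus charge. Each right-hand side is a single neutral molecule, a five-membered ring running N1, N4, N6, C3, C9 and back to N1.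

Two bonds form, the same two in both members: N1-C9 and N6-C3. So the chlorine-bearing carbon ends up next to N1 and the hydrogen-bearing carbon next to N6. N1-N4 drops to a single bond. C9-C3 goes from triple to double and is the one double bond of the ring. No bond breaks outright; what is gone are the two formal charges on N4 and N6.

The one change between the members is the group on N6: a phenyl ring in the phenyl member, a phenyl ring carrying bromine in the 4-bromophenyl member. On both sides of each reaction this group sits directly on N6, an atom that gains a new bond. The bromine stands on the ring carbon para to the one bound to N6, away from every atom whose bonds change.

Lower means more negative or less positive, and a lower member is named only where the two differ by more than 1.0 kcal/mol; the structures of reactants and products were optimised once, in the gas phase, and both media use them; either member's reaction energy is a difference between the separate, relaxed molecules of the two sides: right-hand side less left-hand side; only the medium changes; the reaction energies stay electronic and at B3LYP-D3(BJ)/def2-SVP.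

The 4-bromophenyl member's reaction energy in the gas phase amounts to -71.6 kcal/mol, the phenyl member's to -61.5 kcal/mol: a difference of 10.1 kcal/mol, and the 4-bromophenyl member lies lower.

The reaction energies in a conductor-like polarizable continuum model of toluene are -67.4 kcal/mol (the 4-bromophenyl member) and -59.2 kcal/mol (the phenyl member); the 4-bromophenyl member's reaction energy is the lower of the two, by 8.2 kcal/mol.

The difference, the phenyl member's reaction energy less the 4-bromophenyl member's, is what a formal exchange would cost or give: the phenyl member's reaction forwards together with the 4-bromophenyl member's backwards.

The step from the gas phase to the conductor-like model of toluene changes the reaction energy of the 4-bromophenyl member by +4.2 kcal/mol and that of the phenyl member by +2.3 kcal/mol: the difference goes from +10.1 kcal/mol to +8.2 kcal/mol, a change of 1.9 kcal/mol.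

From 377 reactions of this class 570 pairs were formed and counted: a reaction energy shifts by 3.7 kcal/mol in the median, a difference by 0.8 kcal/mol (sizes only); eight in ten differences change by 1.7 kcal/mol at most; of 447 pairs with a lower member in the gas phase, that member is still the lower in the conductor-like model of toluene in 423, the other one in none, and the call is too close in 24; this pair is part of that count.

Given a further pair from this class, estimate the difference in the conductor-like model of toluene by the one in the gas phase; eight times out of ten the two lie within 1.7 kcal/mol; of the 447 ranked pairs the ranking survives in 423; one reaction energy alone shifts by 3.7 kcal/mol in the median, at least double the 0.8 kcal/mol of a difference; what is measured is the change of medium, not the error of the continuum model.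

In this pair the difference changes by 1.9 kcal/mol, outside the rule's 1.7 kcal/mol; the ranking is the same both times: the 4-bromophenyl member lies lower in the gas phase and in the conductor-like model of toluene.

How often such an estimate holds was counted on some computed cases of the class; for further cases it may hold less often.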